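In `[CH:1]#[N+:2][CH2-:5]` three atoms stand in a row: the terminal carbon C1, which bears one hydrogen, the nitrogen N2 with its formal positive charge, and the methylene carbon C5 with its formal negative charge. The second molecule, `C[C:3](C)=[CH:7]C=O`, holds a carbon-carbon double bond between C3 and C7. C3 bears two methyl groups; C7 bears one hydrogen and the aldehyde group. The product `C[C:3]1(C)[CH2:5][N:2]=[CH:1][C@H:7]1C=O` is a five-membered ring, and reading its labels shows which ends have met. C1-C7 forms, and C5-C3 forms. The double bond C7-C3 drops to a single bond, the triple bond C1-N2 drops to a double bond, and the formal charges on N2 and C5 are gone in the product as drawn. The carbon with the two methyl groups thus becomes a ring atom joined to the methylene group, and the carbon with the aldehyde group becomes a stereocentre next to C1.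

The saddle point of this step has the aldehyde's carbonyl group s-cis to the reacting double bond C7-C3. It and the minima on both sides were optimised at B3LYP-D3(BJ)/def2-SVP in the gas phase, and every other level enters as a single point on those geometries. Two things are open. How high is the barrier at the level of the geometries? What does each of the other levels do to that number?

As a convention, what follows is electronic energy at B3LYP-D3(BJ)/def2-SVP in the gas phase wherever nothing else is named, with each barrier counted from the separated molecules.

The shifts come before the barriers, with the two levels of the small basis set at the start of the sequence. Set against B3LYP-D3(BJ)/def2-SVP, B3LYP/6-31G(d)//B3LYP-D3(BJ)/def2-SVP raises the barrier, counted from the separated molecules, by 6.3 kcal/mol, both in electronic energy in the gas phase (this shift includes the effect of dropping the dispersion correction). With the dispersion term kept in the name, set against B3LYP-D3(BJ)/def2-SVP, B3LYP-D3(BJ)/6-31G(d)//B3LYP-D3(BJ)/def2-SVP lowers the barrier, counted from the separated molecules, by 1.5 kcal/mol, both in electronic energy in the gas phase. Next in the sequence, set against B3LYP-D3(BJ)/def2-SVP, PBE0-D3(BJ)/def2-TZVP//B3LYP-D3(BJ)/def2-SVP moves the barrier, counted from the separated molecules, by 0.2 kcal/mol, which counts as about the same, both in electronic energy in the gas phase. Two range-separated levels remain. Set against B3LYP-D3(BJ)/def2-SVP, ωB97M-V/def2-TZVP//B3LYP-D3(BJ)/def2-SVP raises the barrier, counted from the separated molecules, by 2.6 kcal/mol, both in electronic energy in the gas phase. For the other one, set against B3LYP-D3(BJ)/def2-SVP, ωB97X-D/def2-SVP//B3LYP-D3(BJ)/def2-SVP raises the barrier, counted from the separated molecules, by 2.7 kcal/mol, both in electronic energy in the gas phase.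

Now the barriers themselves, beginning at the level of the geometries, where the step has a barrier of 3.3 kcal/mol in electronic energy above the separated molecules at B3LYP-D3(BJ)/def2-SVP in the gas phase. The single point that opens the sequence yields a barrier of 9.7 kcal/mol in electronic energy above the separated molecules at B3LYP/6-31G(d)//B3LYP-D3(BJ)/def2-SVP in the gas phase. Its dispersion-corrected counterpart has a barrier of 1.9 kcal/mol in electronic energy above the separated molecules at B3LYP-D3(BJ)/6-31G(d)//B3LYP-D3(BJ)/def2-SVP in the gas phase. Then comes a barrier of 3.1 kcal/mol in electronic energy above the separated molecules at PBE0-D3(BJ)/def2-TZVP//B3LYP-D3(BJ)/def2-SVP in the gas phase. The two remaining single points give a barrier of 5.9 kcal/mol in electronic energy above the separated molecules at ωB97M-V/def2-TZVP//B3LYP-D3(BJ)/def2-SVP in the gas phase and a barrier of 6.1 kcal/mol in electronic energy above the separated molecules at ωB97X-D/def2-SVP//B3LYP-D3(BJ)/def2-SVP in the gas phase.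

What do the same levels say of the energy between the two sides? At the level of the geometries the calculation finds a -61.9 kcal/mol reaction energy in electronic energy between the separate, relaxed molecules of the two sides at B3LYP-D3(BJ)/def2-SVP in the gas phase. The two levels with the small basis set have a -57.3 kcal/mol reaction energy in electronic energy between the separate, relaxed molecules of the two sides at B3LYP/6-31G(d)//B3LYP-D3(BJ)/def2-SVP in the gas phase and a -64.9 kcal/mol reaction energy in electronic energy between the separate, relaxed molecules of the two sides at B3LYP-D3(BJ)/6-31G(d)//B3LYP-D3(BJ)/def2-SVP in the gas phase. Next stands a -69.4 kcal/mol reaction energy in electronic energy between the separate, relaxed molecules of the two sides at PBE0-D3(BJ)/def2-TZVP//B3LYP-D3(BJ)/def2-SVP in the gas phase. The sequence closes with a -70.8 kcal/mol reaction energy in electronic energy between the separate, relaxed molecules of the two sides at ωB97M-V/def2-TZVP//B3LYP-D3(BJ)/def2-SVP in the gas phase and a -71.9 kcal/mol reaction energy in electronic energy between the separate, relaxed molecules of the two sides at ωB97X-D/def2-SVP//B3LYP-D3(BJ)/def2-SVP in the gas phase.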